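`C[CH2:1][OH:5].C[C@H](C(F)F)[CH:3]=[O:8]>>C[CH:1]=[O:5].C[C@H](C(F)F)[CH2:3][OH:8]`

`C[CH2:1][OH:5].COC(=O)C[C@H](C)[CH:3]=[O:8]>>C[CH:1]=[O:5].COC(=O)C[C@H](C)[CH2:3][OH:8]`

Taken from left to right as drawn, each of the two reactions is an uncatalysed transfer of two hydrogens from an alcohol to a carbonyl group.

The single change between the two structures is one group: the difluoromethyl member carries a difluoromethyl group where the (methoxycarbonyl)methyl member carries a (methoxycarbonyl)methyl group. In each member the left-hand side holds two molecules, ethanol and an aldehyde with a branched carbon chain. The aldehyde carbon is C3 and its oxygen is O8. In ethanol, C1 is the carbon bearing the hydroxyl oxygen O5, with H1 on C1 and H5 on O5. The right-hand side also holds two molecules: acetaldehyde, which contains C1 and O5, and a primary alcohol, which contains C3 and O8. Two bonds form in both members: H1-C3 and H5-O8. Two bonds break: H1-C1 and O5-H5. C1-O5 rises to a double bond, and C3-O8 drops to a single bond. The changed group stands on none of C1, O5, C3 and O8. Its point of attachment is the unlabelled carbon bonded to C3, which also bears a methyl group and a hydrogen, so the group sits one atom removed from C3 on both sides. Ethanol and acetaldehyde do not carry it.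

Structures are not part of the comparison: reactants and products are those of B3LYP-D3(BJ)/def2-SVP, and so are the harmonic frequencies; what is compared throughout is the reaction energy at B3LYP-D3(BJ)/def2-SVP in the gas phase; two reaction energies within 1.0 kcal/mol of each other are too close to call; otherwise the more negative one is named as the lower; for both members the reaction energy is taken between the separate, relaxed molecules of the two sides, right-hand side less left-hand side; free energy is meant at 298.15 K, with each molecule as an ideal gas at 1 atm. In electronic energy, -3.9 kcal/mol is computed as the reaction energy of the difluoromethyl member, -3.4 kcal/mol as that of the (methoxycarbonyl)methyl member; with a difference of 0.5 kcal/mol no lower member is named. The reaction energies in free energy are -3.3 kcal/mol (the difluoromethyl member) and -2.0 kcal/mol (the (methoxycarbonyl)methyl member); the difference comes to 1.3 kcal/mol, and the lower value belongs to the difluoromethyl member. On paper, the (methoxycarbonyl)methyl member's reaction forwards and the difluoromethyl member's backwards add up to an exchange, whose energy is the (methoxycarbonyl)methyl member's reaction energy less the difluoromethyl member's. Between electronic energy and free energy the shifts in reaction energy are +0.6 kcal/mol for the difluoromethyl member, +1.4 kcal/mol for the (methoxycarbonyl)methyl member; the difference reads +0.5 kcal/mol in electronic energy and +1.3 kcal/mol in free energy and so changes by 0.8 kcal/mol. For 242 counted pairs from 215 reactions of the class, signs aside, the median is 0.9 kcal/mol for a reaction energy's shift and 0.4 kcal/mol for a difference's change, and 0.9 kcal/mol bounds the change in eight pairs out of ten; for the 153 pairs that can be ranked in electronic energy, the ranking in free energy is the same in 142, reversed in none and too close to call in 11; the pairs counted for the class include this pair. Looking ahead to the next pair of this class, no correction is applied: the difference in electronic energy is taken over in free energy, and eight times out of ten that misses by 0.9 kcal/mol or less; the ranking is kept in 142 of 153 ranked pairs; one reaction energy alone shifts by 0.9 kcal/mol in the median, at least double the 0.4 kcal/mol of a difference; the counts compare one setting with the other and give no verdict on the harmonic treatment. This pair's own difference changes by 0.8 kcal/mol between the two settings, within the rule's 0.9 kcal/mol; and a ranking is possible in free energy (the difluoromethyl member lower) but not in electronic energy.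

How often such an estimate holds was counted on some computed cases of the class; for further cases it may hold less often.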